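The two reactions are `N#C[C:8]#[N+:7][O-:4].CC(=O)O[CH:9]=[C:5](C)C>>CC(=O)O[C@H:9]1[O:4][N:7]=[C:8](C#N)[C:5]1(C)C` for the acetoxy member and `N#C[C:8]#[N+:7][O-:4].COC(=O)[CH:9]=[C:5](C)C>>COC(=O)[C@@H:9]1[O:4][N:7]=[C:8](C#N)[C:5]1(C)C` for the methoxycarbonyl member. As drawn, from left to right, either reaction is a 1,3-dipolar cycloaddition of a nitrile oxide to an alkene.

Both reactions start from the same nitrile oxide, in which O4 is bonded to N7, N7 is triple-bonded to C8, and C8 carries a cyano group; N7 bears the formal positive charge and O4 the formal negative one. Both alkenes are built alike around the double bond C5-C9: C5 carries two methyl groups, and C9 carries one hydrogen and one further group. In both reactions two bonds form, C8-C5 and O4-C9. The double bond C5-C9 drops to a single bond, and C8-N7, drawn triple in the nitrile oxide, is drawn double in the product. As drawn, no bond breaks. The one group that is changed is the further group on C9. The acetoxy member has an acetoxy group, joined to C9 through its ester oxygen, and the methoxycarbonyl member has a methoxycarbonyl group, joined to C9 through its carbonyl carbon. In each member this group sits directly on a reacting atom, the carbon end of the new bond O4-C9. The products are isoxazolines: rings of five atoms, O4, N7, C8, C5 and C9, that keep the cyano group on C8, the two methyl groups on C5 and the changed group on C9.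

The two barriers have the same kind of zero: the separated molecules; a gap is called only where it is larger than 1.0 kcal/mol; each structure is the one optimised in the gas phase, with the solvent model added by a single-point calculation; the numbers compared are electronic energies at B3LYP-D3(BJ)/def2-SVP. In the gas phase the barrier is 9.5 kcal/mol for the acetoxy member and 11.3 kcal/mol for the methoxycarbonyl member: the acetoxy member has the lower barrier, by 1.8 kcal/mol. The barriers in a conductor-like polarizable continuum model of toluene are 9.9 kcal/mol for the acetoxy member and 11.9 kcal/mol for the methoxycarbonyl member: the acetoxy member has the lower barrier, by 2.0 kcal/mol. From the gas phase to the conductor-like model of toluene the acetoxy member's barrier moves by +0.4 kcal/mol and the methoxycarbonyl member's by +0.6 kcal/mol; the gap between the two, counted as the methoxycarbonyl member's barrier less the acetoxy member's, changes from +1.8 kcal/mol to +2.0 kcal/mol, by 0.2 kcal/mol. Taking the counted pairs of the class together, 781 pairs of 884 reactions, barriers move by 0.9 kcal/mol in the median, gaps by 0.2 kcal/mol, each taken without its sign; in eight of ten pairs the gap moves by 0.4 kcal/mol at most; where the gap is called in the gas phase, in 445 pairs, the order holds in the conductor-like model of toluene in 420, turns in none and is too close to call in 25; this pair is one of those counted. For a further pair of this class, the gap in the gas phase carries over to the conductor-like model of toluene as it is, within 0.4 kcal/mol in eight cases of ten; against a gap's 0.2 kcal/mol, a barrier's own median move is 0.9 kcal/mol: twice as much or more; how true the continuum model is lies outside these numbers. Worked on this pair: a move of 0.2 kcal/mol, within the allowance of 0.4 kcal/mol; the order of the two holds, with the acetoxy member the lower in the gas phase as in the conductor-like model of toluene.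

How often such an estimate holds was counted on some computed cases of the class; for further cases it may hold less often.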